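How close do the two reacting carbons stand at the transition state of this step, and what does reaching it cost? The reaction as drawn is `C(C[C@H]1[CH:6]CNCC1)C#Cc1c(cccc1)Cc1ccccc1.[CH:2](C#N)=[CH2:4]>>c1ccc(C#CCC[C@H]2[C@H:6](CNCC2)[CH2:4][CH:2]C#N)c(c1)Cc1ccccc1`. What happens here is an addition of a carbon radical to an alkene that carries an acceptor group.

The substrate is built on a six-membered ring that holds one nitrogen. Its unpaired electron sits on the ring carbon C6. One ring neighbour of C6 is a methylene group bonded to the nitrogen. The other bears the side chain, which runs through two methylene groups to an alkyne and on to a benzene ring carrying a benzyl group. In the acrylonitrile, C4 is the methylene end of the alkene, and C2 carries the cyano group. One bond forms, C6-C4, and none breaks as drawn. C4-C2 becomes single, and the unpaired electron of the product stands on C2, next to the cyano group.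

Two questions about geometry come next. How long is the forming bond at the saddle point, and how much has the alkene bond stretched there? The calculation places C6-C4 at 2.38 Å at the saddle point, with C4-C2 measuring 1.35 Å in the transition structure. Beside these stand C4-C2 at 1.33 Å at the path's reactant end and C4-C2 at 1.49 Å at the end of the path. The new bond has C6-C4 measuring 1.53 Å at the path's end.

How large is the barrier, and where does the step finish? The origin of the energies and coordinates is the neural network potential OrbMol v2. For the energies, the measure is gas-phase free energy (low modes treated after Grimme, 1 atm and 298 K), from the two partners' complex, where nothing else is named. This addition has a 2.7 kcal/mol barrier. For the step as a whole, the calculation yields a reaction energy of -28.3 kcal/mol from the first minimum to the last. A single initial conformer stands behind the barrier. The potential was fitted to ωB97M-V/def2-TZVPD.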